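For the step `Fc1ccccc1[C:4]#[N+:2][S-:3].CS[C:6]#[C:7]C>>CS[c:6]1[c:4](-c2ccccc2F)[n:2][s:3][c:7]1C`, which bonds change between which atoms, and how high is its barrier? In `Fc1ccccc1[C:4]#[N+:2][S-:3]`, C4 carries a phenyl ring with a fluorine on the ring position next to the point of attachment, and a triple bond joins C4 to N2, which bears a formal positive charge. N2 is bonded to S3, which bears a formal negative charge and ends the chain. In `CS[C:6]#[C:7]C`, C6 carries a methylthio group through its sulfur atom, C7 carries a methyl group, and a triple bond joins C6 to C7. The step drawn here, read from left to right, is a 1,3-dipolar cycloaddition of a nitrile sulfide to an alkyne.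

The nitrile sulfide brings the chain of C4, N2 and S3, and the alkyne brings the pair C6 and C7. Two bonds form. C4-C6 joins the carbon bearing the fluorophenyl group to the carbon bearing the methylthio group, and S3-C7 joins the terminal sulfur to the carbon bearing the methyl group. Nothing leaves either molecule: every atom of both reactants is found in `CS[c:6]1[c:4](-c2ccccc2F)[n:2][s:3][c:7]1C`. The two new bonds close a five-membered isothiazole ring of C4, N2, S3, C7 and C6. C4-N2 and C6-C7, each drawn as a triple bond in its reactant, are drawn as ring bonds in this product, and the formal charges on N2 and S3 are gone. The sulfur of the methylthio group stays outside the ring, and the ring bears the fluorophenyl group on C4, the methylthio group on C6 and the methyl group on C7.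

The geometries come from B3LYP-D3(BJ)/def2-SVP; the barriers, electronic energies in the gas phase, count from the separated molecules. Between B3LYP-D3(BJ)/def2-SVP and B3LYP-D3(BJ)/def2-TZVP this step's barrier moves by +2.5 kcal/mol: from 7.5 kcal/mol to 10.0 kcal/mol. Of its class 298 steps are computed alike: for them that move has a median of +2.4 kcal/mol, and eight of ten lie between +1.8 kcal/mol and +3.4 kcal/mol: this step lies inside that span. A next step of this class computed alike: its barrier at B3LYP-D3(BJ)/def2-SVP plus the class's median, give or take 1.0 kcal/mol, is what to expect at B3LYP-D3(BJ)/def2-TZVP: it held in eight of ten or more of these steps. For this step too the sum came within the allowance: 9.9 kcal/mol, 0.1 kcal/mol from its barrier at B3LYP-D3(BJ)/def2-TZVP.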